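Let us put both molecules on the board and read them slowly. In `CCC[C:1]#[N+:4][N-:3]C` the chain on C1 is a propyl group, and the group on N3 is a methyl group. Between these two atoms stands N4, joined to C1 by a triple bond and to N3 by a single bond. As drawn, N4 carries the positive formal charge and N3 the negative one, so the two charges stand on neighbouring nitrogens. The second molecule is `C1C[C:2](=[O:6])C1`. There C2 is the carbonyl carbon, a member of a four-membered ring of carbons, with two methylene groups as its ring neighbours and O6 as its doubly bonded oxygen. This molecule carries no formal charges.

On the right of the arrow we write `CCC[C:1]1=[N:4][N:3](C)[C:2]2(CCC2)[O:6]1`. Here C1, N4, N3, C2 and O6 make up a five-membered ring, and C2 remains a member of the four-membered ring, so the two rings share this one carbon. The propyl group stays on C1, the methyl group stays on N3, and the formal charges are gone.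

The step drawn here, read from left to right, is a 1,3-dipolar cycloaddition of a nitrile imine to a carbonyl group.

Reading the two sides against each other, we count two new bonds: C1-O6 forms and N3-C2 forms. O6-C2 drops to a single bond. C1-N4 is triple on the left and double on the right.

Now we walk along the path. Unless something else is named, an energy here is an electronic energy at B3LYP-D3(BJ)/def2-SVP in the gas phase and a barrier is counted from the complex of the two partners. Bond orders are Wiberg bond orders in the IAO basis. Take the gaps C1-O6 and N3-C2 as our two gauges. Once 3% of the stretch of the path in which the bonds change lies behind, the electronic energy at B3LYP-D3(BJ)/def2-SVP in the gas phase has come to 5.7 kcal/mol above the complex of the two partners; C1-O6 measures 2.54 Å (bond order 0.03), N3-C2 measures 2.54 Å (0.09). Along the path the bonds change in one stage.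

Where does the transition state lie? The transition state comes at 43% of the stretch of the path in which the bonds change.

How high does it stand? The climb comes out as a barrier of 11.1 kcal/mol at B3LYP-D3(BJ)/def2-SVP in the gas phase, in electronic energy, above the complex of the two partners, and as a barrier of 11.2 kcal/mol at ωB97M-V/def2-TZVP//B3LYP-D3(BJ)/def2-SVP in the gas phase, in electronic energy, above the complex of the two partners.

How far have C1-O6 and N3-C2 come at the transition state? The two forming bonds have made 27% of their change in bond order at the transition state, on average: by that measure (under 40% early, over 60% late) it is early; where it lies on the way, in per cent of the stretch, is another measure.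

We go back to C1-O6 and N3-C2 at that same place on the path. Once 43% of the stretch of the path in which the bonds change lies behind, the electronic energy at B3LYP-D3(BJ)/def2-SVP in the gas phase has come to 11.1 kcal/mol above the complex of the two partners; C1-O6 measures 2.11 Å (bond order 0.22), N3-C2 measures 2.15 Å (0.32). The path goes on beyond the point at 43% of that stretch: the energy there is still 52.1 kcal/mol above the minimum at the product end of the path. The calculation finds a reaction energy of -41.0 kcal/mol at B3LYP-D3(BJ)/def2-SVP in the gas phase, in electronic energy, between the minima at the two ends of the path.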